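Exam question: how high is the barrier of the step drawn below, and on which choices does that number depend?

In `C[O-:7]`, O7 carries one methyl group and the negative charge. In `C#C[CH2:5][N+:4](C)(C)C`, C5 is a methylene group that stands between a carbon-carbon triple bond and N4, and N4 carries three methyl groups and the positive charge. The whole step is drawn as `C[O-:7].C#C[CH2:5][N+:4](C)(C)C>>C#C[CH2:5][O:7]C.C[N:4](C)C`. In it the bond O7-C5 forms and C5-N4 breaks. Two ions stand on the left and two neutral molecules on the right.

As drawn, from left to right, this step is a bimolecular nucleophilic substitution at an onium salt by an anion.

The forecaster reasoned that the primary centre C5 would be open to attack from the side opposite N4. It expected the neighbouring triple bond to spread the partial charge on C5 in the transition state and so to ease the passage. The forecaster thought that a strong anionic oxygen nucleophile and a good neutral leaving group would both help the attack. The forecaster assumed that ion pairing would be weak in the polar medium and that the approach would cost little. For the overall energy, it reasoned that a strong ether carbon-oxygen bond would replace a weaker bond to a cationic nitrogen. It expected the change from two ions to two neutral molecules to add to the driving force. It also expected the loss of solvation of the charged species to temper that gain.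

The setting, unless another is named: electronic energy, ωB97M-V/def2-TZVP//B3LYP-D3(BJ)/ma-def2-SVP (with p functions on hydrogen), a conductor-like polarizable continuum model of acetonitrile, with a barrier measured from the separated molecules; the geometries were optimised in that medium too.

The calculation finds a barrier that comes to 10.0 kcal/mol above the separated molecules, in electronic energy at ωB97M-V/def2-TZVP//B3LYP-D3(BJ)/ma-def2-SVP (with p functions on hydrogen) in a conductor-like polarizable continuum model of acetonitrile. Concerning the height of this climb, the blind forecast of 14.0 kcal/mol for the barrier in electronic energy above the separated molecules at ωB97M-V/def2-TZVP//B3LYP-D3(BJ)/ma-def2-SVP (with p functions on hydrogen) in a conductor-like polarizable continuum model of acetonitrile lies 4.0 kcal/mol over the calculated value.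

From where is the climb counted? A second starting point is the complex that the two partners form. The same saddle point carries a barrier that comes to 22.4 kcal/mol above the complex of the two partners, in electronic energy at ωB97M-V/def2-TZVP//B3LYP-D3(BJ)/ma-def2-SVP (with p functions on hydrogen) in a conductor-like polarizable continuum model of acetonitrile. The distance between the two zeros is a number of its own: counted from the complex of the two partners the barrier in electronic energy at B3LYP-D3(BJ)/ma-def2-SVP (with p functions on hydrogen) in a conductor-like polarizable continuum model of acetonitrile is 9.2 kcal/mol higher than counted from the separated molecules. In electronic energy at these levels, the ions pair more strongly than the forecaster assumed. One caution: in a basis of this size each partner borrows the other's basis functions once the two are close, which lowers the complex and the transition state by a few kcal/mol against the separated molecules (basis-set superposition).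

The remaining choice is the level of theory, with the geometries kept as they are.

The barrier in electronic energy above the separated molecules in a conductor-like polarizable continuum model of acetonitrile, always with the saddle point and the minima on both sides as optimised at B3LYP-D3(BJ)/ma-def2-SVP (with p functions on hydrogen), comes to 9.7 kcal/mol at B3LYP-D3(BJ)/ma-def2-SVP (with p functions on hydrogen), 5.5 kcal/mol at B3LYP-D3(BJ)/def2-TZVP, 11.5 kcal/mol at M06-2X/def2-TZVP, 11.6 kcal/mol at ωB97X-D/def2-TZVP and 10.0 kcal/mol at ωB97M-V/def2-TZVP.

Where does the step lead? The step has a reaction energy of -21.9 kcal/mol between the minima at the two ends of the path, in electronic energy at ωB97M-V/def2-TZVP//B3LYP-D3(BJ)/ma-def2-SVP (with p functions on hydrogen) in a conductor-like polarizable continuum model of acetonitrile. It also has a reaction energy of -18.4 kcal/mol between the minima at the two ends of the path, in electronic energy at B3LYP-D3(BJ)/ma-def2-SVP (with p functions on hydrogen) in a conductor-like polarizable continuum model of acetonitrile. It shows a reaction energy of -32.0 kcal/mol between the separate, relaxed molecules of the two sides, in electronic energy at ωB97M-V/def2-TZVP//B3LYP-D3(BJ)/ma-def2-SVP (with p functions on hydrogen) in a conductor-like polarizable continuum model of acetonitrile. The blind forecast of -30.0 kcal/mol for the reaction energy in electronic energy between the separate, relaxed molecules of the two sides at ωB97M-V/def2-TZVP//B3LYP-D3(BJ)/ma-def2-SVP (with p functions on hydrogen) in a conductor-like polarizable continuum model of acetonitrile lies 2.0 kcal/mol over the calculated value and counts as a hit.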